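`CS[C:7](=[S:4])[O:9][C@H:1](C=O)[CH2:8]c1ccco1`

We start with a ring of six atoms at the saddle point: S4, C7, O9, C1, C8 and H8. Let us write the step as drawn on the board, `CS[C:7](=[S:4])[O:9][C@H:1](C=O)[CH2:8]c1ccco1>>CS[C:7]([SH:4])=[O:9].O=C/[CH:1]=[CH:8]\c1ccco1`, and read it from the left.

C7 carries S4 by a double bond, O9 by a single bond, and a sulfur with a methyl group. O9 is joined to C1, which bears the aldehyde group. C8 stands next to C1, bears the furan ring and holds H8. Across the arrow, the H8-S4 bond forms, the H8-C8 bond breaks, and C1-O9 breaks. C8-C1 rises to a double bond, O9-C7 rises to a double bond, and C7-S4 drops to a single bond. The step drawn here, read from left to right, is a Chugaev elimination.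

The saddle point and the minima on both sides are optimised at B3LYP-D3(BJ)/def2-SVP, and every other level is a single point on those geometries. How high is the barrier there? What does each of the other levels give on the same structures?

Unless the sentence names something else, read every energy as electronic energy at B3LYP-D3(BJ)/def2-SVP in the gas phase and every barrier as measured from the reactant at its lowest located minimum. Starting with the level of the geometries, the calculation gives a 38.5 kcal/mol barrier above the reactant at its lowest located minimum, in electronic energy at B3LYP-D3(BJ)/def2-SVP in the gas phase. The first single point brings a 48.7 kcal/mol barrier above the reactant at its lowest located minimum, in electronic energy at M06-2X/6-31G(d)//B3LYP-D3(BJ)/def2-SVP in the gas phase. Beside it we write a 46.2 kcal/mol barrier above the reactant at its lowest located minimum, in electronic energy at M06-2X/6-311+G(d,p)//B3LYP-D3(BJ)/def2-SVP in the gas phase. The third entry on the board is a 43.4 kcal/mol barrier above the reactant at its lowest located minimum, in electronic energy at ωB97X-D/6-311+G(d,p)//B3LYP-D3(BJ)/def2-SVP in the gas phase. The fourth is a 44.3 kcal/mol barrier above the reactant at its lowest located minimum, in electronic energy at ωB97X-D/def2-TZVP//B3LYP-D3(BJ)/def2-SVP in the gas phase. The list of barriers closes with a 45.7 kcal/mol barrier above the reactant at its lowest located minimum, in electronic energy at ωB97M-V/def2-TZVP//B3LYP-D3(BJ)/def2-SVP in the gas phase.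

Now the two ends of the step, `CSC(=S)O[C@H](C=O)Cc1ccco1` on one side, `CSC(=O)S` and `O=C/C=C\c1ccco1` on the other. We open this column with a reaction energy of 5.8 kcal/mol between the separate, relaxed molecules of the two sides, in electronic energy at B3LYP-D3(BJ)/def2-SVP in the gas phase. Under it goes a reaction energy of 14.7 kcal/mol between the separate, relaxed molecules of the two sides, in electronic energy at M06-2X/6-31G(d)//B3LYP-D3(BJ)/def2-SVP in the gas phase. Then we write a reaction energy of 10.3 kcal/mol between the separate, relaxed molecules of the two sides, in electronic energy at M06-2X/6-311+G(d,p)//B3LYP-D3(BJ)/def2-SVP in the gas phase. The column continues with a reaction energy of 6.9 kcal/mol between the separate, relaxed molecules of the two sides, in electronic energy at ωB97X-D/6-311+G(d,p)//B3LYP-D3(BJ)/def2-SVP in the gas phase. After that comes a reaction energy of 5.7 kcal/mol between the separate, relaxed molecules of the two sides, in electronic energy at ωB97X-D/def2-TZVP//B3LYP-D3(BJ)/def2-SVP in the gas phase. The column ends with a reaction energy of 9.0 kcal/mol between the separate, relaxed molecules of the two sides, in electronic energy at ωB97M-V/def2-TZVP//B3LYP-D3(BJ)/def2-SVP in the gas phase.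

Back to the barriers, and how far each single point stands from the starting number, in the same order. For the first entry, set against B3LYP-D3(BJ)/def2-SVP, M06-2X/6-31G(d)//B3LYP-D3(BJ)/def2-SVP raises the barrier, counted from the reactant at its lowest located minimum, by 10.2 kcal/mol; both barriers are in electronic energy in the gas phase. For the second, set against B3LYP-D3(BJ)/def2-SVP, M06-2X/6-311+G(d,p)//B3LYP-D3(BJ)/def2-SVP raises the barrier, counted from the reactant at its lowest located minimum, by 7.7 kcal/mol; both barriers are in electronic energy in the gas phase. Moving to the third, set against B3LYP-D3(BJ)/def2-SVP, ωB97X-D/6-311+G(d,p)//B3LYP-D3(BJ)/def2-SVP raises the barrier, counted from the reactant at its lowest located minimum, by 4.9 kcal/mol; both barriers are in electronic energy in the gas phase. For the fourth, set against B3LYP-D3(BJ)/def2-SVP, ωB97X-D/def2-TZVP//B3LYP-D3(BJ)/def2-SVP raises the barrier, counted from the reactant at its lowest located minimum, by 5.8 kcal/mol; both barriers are in electronic energy in the gas phase. And for the final entry, set against B3LYP-D3(BJ)/def2-SVP, ωB97M-V/def2-TZVP//B3LYP-D3(BJ)/def2-SVP raises the barrier, counted from the reactant at its lowest located minimum, by 7.2 kcal/mol; both barriers are in electronic energy in the gas phase.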